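The question is how high the barrier is for each of the two orientations in the cycloaddition of `COC(=O)N=[N+]=[N-]` to `C/C=C/C(OC)OC`.

Start with the groups on the reacting atoms. In `COC(=O)[N:7]=[N+:3]=[N-:6]` the ester group sits on N7, N3 stands between N7 and N6, and N6 ends the chain as a bare nitrogen. In `COC(OC)/[CH:9]=[CH:1]/C` the double bond joins C9 and C1. C1 carries the methyl group, and C9 carries the acetal carbon with its two methoxy groups.

Two bonds must form, and the two ends of the azide can meet the two carbons in two ways. Path 1 forms N7-C1 and N6-C9 and leads to `COC(=O)[N:7]1[N:3]=[N:6][C@@H:9](C(OC)OC)[C@@H:1]1C`. Path 2 forms N7-C9 and N6-C1 and leads to `COC(=O)[N:7]1[N:3]=[N:6][C@H:1](C)[C@H:9]1C(OC)OC`. The methyl-bearing carbon thus ends up on N7 in path 1, and the acetal-bearing carbon ends up on N7 in path 2. Each product holds a ring of five atoms: N7, N3, N6, C1 and C9. In each product C1-C9 and N7-N3 drop to single bonds.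

The forecaster reasoned that the ester group on N7 would make the azide electron-poor and that N6 would be its electrophilic end. It reasoned that the methyl group on C1 would push density toward C9. The forecaster thought that the acetal group would give no density to the double bond. Both effects were thought to point the same way, and the forecaster inferred that C9 would be the more nucleophilic carbon. The best match should then join N6 to C9 and N7 to C1, the pairing of path 1. The forecaster argued that path 2 would bring the acetal group close to the ester group on N7. It argued that path 1 would set the small methyl group beside N7. The forecaster expected that path 1 would have the lower barrier and guessed a size for the gap.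

Unless something else is named, an energy here is an electronic energy at ωB97M-V/def2-TZVP on geometries from B3LYP-D3(BJ)/def2-SVP in the gas phase and a barrier is counted from the separated molecules. For the two barriers, the blind forecast that path 1 would have the lower barrier does not hold: the barrier in electronic energy above the separated molecules at ωB97M-V/def2-TZVP//B3LYP-D3(BJ)/def2-SVP in the gas phase on path 1, 21.8 kcal/mol, is higher than that on path 2, 20.0 kcal/mol. The blind forecast of 2.0 kcal/mol for the gap by which path 1 would lie below the other, both barriers taken in electronic energy above the separated molecules at ωB97M-V/def2-TZVP//B3LYP-D3(BJ)/def2-SVP in the gas phase, came out 3.8 kcal/mol too large. In the calculation, the barrier in electronic energy above the separated molecules at ωB97M-V/def2-TZVP//B3LYP-D3(BJ)/def2-SVP in the gas phase of path 2 lies 1.8 kcal/mol below that of path 1. Path 2 is favoured over path 1, of the paths computed.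

Next come the transition states themselves. Charges are IAO charges and bond orders are Wiberg bond orders in the IAO basis, at B3LYP-D3(BJ)/def2-SVP. In each of them the reacting atoms form a ring of five atoms. The transition state is early in both paths. On path 1 the two new bonds show lengths of 2.18 Å for N7-C1 and 2.21 Å for N6-C9 at the transition state of path 1. Turning to path 2, N6-C1 at the transition state of path 2, 2.11 Å, is shorter than N7-C9, 2.19 Å.

What do the charges look like at these two saddle points? For the nitrogens at the two ends of the azide, the two paths are about the same in the charge on N7 and the charge on N6, all at the transition state. Now the two alkene carbons. Path 1 has C1 with a charge of -0.04 e at the transition state of path 1, beside C9 with a charge of -0.18 e. Path 2 has C9 with a charge of -0.10 e at the transition state of path 2, beside C1 with a charge of -0.12 e.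

What about the two products? The reaction energy in electronic energy between the separate, relaxed molecules of the two sides at ωB97M-V/def2-TZVP//B3LYP-D3(BJ)/def2-SVP in the gas phase on path 1, -34.2 kcal/mol, and that on path 2, -34.7 kcal/mol, are about the same. One further pair of barriers closes the answer. The barrier in electronic energy above the separated molecules at B3LYP-D3(BJ)/def2-SVP in the gas phase on path 2, 12.4 kcal/mol, is lower than that on path 1, 14.6 kcal/mol.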